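`O=c1o[cH:9][cH:2][c:4](-c2ccccc2)[cH:6]1.[CH:8]#[CH:5]>>O=C1O[C@@H:9]2[CH:2]=[C:4](c3ccccc3)[C@H:6]1[CH:8]=[CH:5]2`

`O=c1o[cH:9][cH:2][c:4](-c2ccccc2)[cH:6]1.FC(F)(F)[C:5]#[CH:8]>>O=C1O[C@H:9]2[CH:2]=[C:4](c3ccccc3)[C@@H:6]1[CH:8]=[C:5]2C(F)(F)F`

The two reactions drawn here belong to one class: read from left to right, each is a Diels-Alder reaction of a 2-pyrone with an alkyne.

One change separates the two drawings: in the hydrogen member, alkyne carbon C5 carries a hydrogen, and in the trifluoromethyl member it carries a trifluoromethyl group. Nothing else differs. The shared partner is a pyrone, a six-membered unsaturated lactone ring with one phenyl group on it. Going round that ring: carbonyl carbon, ring oxygen, C9, C2, C4 with the phenyl group, C6, then back to the carbonyl carbon. The other partner is acetylene in the hydrogen member and a terminal alkyne in the trifluoromethyl member; C8 bears a hydrogen in both. Two bonds form, C6-C8 and C9-C5, and no bond breaks. Within the pyrone, C4-C2 rises to a double bond, while C6-C4 and C2-C9 each drop to a single bond. C8-C5 goes from triple to double. The changed group therefore sits directly on a reacting atom: C5 is the alkyne end that bonds to C9, next to the ring oxygen. The phenyl group sits on C4, next to reacting atom C6. Each product is a bridged bicyclic lactone with C9 and C6 as bridgeheads. Three bridges join them: the ring oxygen with the carbonyl carbon, C2 with C4, and C5 with C8. In the trifluoromethyl member's product, the group stays on C5, now an alkene carbon bonded to C9.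

A barrier means, for both members, the height above the separated molecules; no structure is optimised anew for either level: the geometries are those of B3LYP-D3(BJ)/def2-SVP; the kind of energy and the medium stay the same throughout: electronic energy, in the gas phase; two barriers that lie 1.0 kcal/mol or less apart count as too close to call.

At B3LYP-D3(BJ)/def2-SVP, the hydrogen member has a barrier of 18.9 kcal/mol and the trifluoromethyl member one of 14.2 kcal/mol, a gap of 4.7 kcal/mol with the trifluoromethyl member as the lower.

The hydrogen member comes to a barrier of 22.0 kcal/mol at B3LYP-D3(BJ)/def2-TZVP, the trifluoromethyl member to one of 18.0 kcal/mol: the trifluoromethyl member has the lower one, by 4.0 kcal/mol.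

The change from B3LYP-D3(BJ)/def2-SVP to B3LYP-D3(BJ)/def2-TZVP moves the hydrogen member's barrier by +3.1 kcal/mol and the trifluoromethyl member's by +3.8 kcal/mol; the trifluoromethyl member's barrier less the hydrogen member's makes a gap of -4.7 kcal/mol before the change and of -4.0 kcal/mol after, a move of 0.7 kcal/mol.

Among 533 counted pairs that 315 reactions of the class form, a single barrier moves by a median of 3.7 kcal/mol, the gap of a pair by a median of 0.5 kcal/mol, signs left aside; eight of ten gaps keep within 1.0 kcal/mol; among the 344 pairs with a called gap at B3LYP-D3(BJ)/def2-SVP the order is the same at B3LYP-D3(BJ)/def2-TZVP for 296, the other way round for none and too close to call for 48; this pair is one of those counted.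

When a further pair of the class is taken up, the gap at B3LYP-D3(BJ)/def2-TZVP is usually found within 1.0 kcal/mol of the gap at B3LYP-D3(BJ)/def2-SVP; the barriers themselves move at least twice as far: 3.7 kcal/mol in the median against 0.5 kcal/mol; what is counted is how the change of level carries through a pair, not the error of either level.

Here the gap moves by 0.7 kcal/mol and so lies within the 1.0 kcal/mol that eight of ten keep; the order of the two holds, with the trifluoromethyl member the lower at B3LYP-D3(BJ)/def2-SVP as at B3LYP-D3(BJ)/def2-TZVP.

How often such an estimate holds was counted on some computed cases of the class; for further cases it may hold less often.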